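The two molecules are `F/[CH:9]=[CH:3]/[CH:7]=[CH2:6]` and `CC/[CH:4]=[CH:1]/C=O`. In the first, a fluorine atom sits on C9, one terminus of a chain of four carbon atoms that runs from C9 through C3 and C7 to the unsubstituted methylene end C6. In the second, the double bond C1-C4 carries an aldehyde group on C1 and an ethyl group on C4. The product `CC[C@H:4]1[C@@H:9](F)[CH:3]=[CH:7][CH2:6][C@@H:1]1C=O` is a six-membered carbocycle in which the fluorine-bearing carbon is joined to the ethyl-bearing carbon, and the former methylene end to the carbon with the aldehyde group. Two bonds form: C6-C1 is a new bond, and C9-C4 is a new bond. Within the four-carbon chain, C7-C3 rises to a double bond, while C6-C7 drops to a single bond and C3-C9 drops to a single bond. C1-C4 drops to a single bond as well. At the saddle point the reacting atoms form a ring of six atoms; the approach is exo, and the fluorinated partner is s-cis.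

The saddle point and the minima on both sides were optimised once, at B3LYP-D3(BJ)/def2-SVP; every other level enters as a single-point evaluation on those structures. Two questions are open. By how much does the barrier of this one step differ when the energy is evaluated at another level? And what values does a reader then meet for the same step? On conventions, the level is B3LYP-D3(BJ)/def2-SVP in the gas phase and the energies are given in electronic energy, unless something else is named; a barrier is counted from the separated molecules.

The shifts come before the absolute values. With the basis set of the optimisation retained, going from B3LYP-D3(BJ)/def2-SVP to PBE0-D3(BJ)/def2-SVP//B3LYP-D3(BJ)/def2-SVP, in electronic energy in the gas phase, lowers the barrier, counted from the separated molecules, by 1.7 kcal/mol. For the remaining level, going from B3LYP-D3(BJ)/def2-SVP to PBE0-D3(BJ)/def2-TZVP//B3LYP-D3(BJ)/def2-SVP, in electronic energy in the gas phase, raises the barrier, counted from the separated molecules, by 2.0 kcal/mol. These statements concern this saddle point alone, and nothing in them ranks one level over another.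

The absolute values are taken in the same order of levels. In the calculation, the barrier in electronic energy above the separated molecules in the gas phase, always with the saddle point and the minima on both sides as optimised at B3LYP-D3(BJ)/def2-SVP, comes to 11.8 kcal/mol at B3LYP-D3(BJ)/def2-SVP, 10.1 kcal/mol at PBE0-D3(BJ)/def2-SVP and 13.8 kcal/mol at PBE0-D3(BJ)/def2-TZVP.

The reaction energies deserve a paragraph of their own. For the level of the optimisation, the cycloaddition has a reaction energy of -41.1 kcal/mol in electronic energy between the separate, relaxed molecules of the two sides at B3LYP-D3(BJ)/def2-SVP in the gas phase. The single point with the same basis set yields a reaction energy of -50.5 kcal/mol in electronic energy between the separate, relaxed molecules of the two sides at PBE0-D3(BJ)/def2-SVP//B3LYP-D3(BJ)/def2-SVP in the gas phase. The third level assigns to the step a reaction energy of -43.3 kcal/mol in electronic energy between the separate, relaxed molecules of the two sides at PBE0-D3(BJ)/def2-TZVP//B3LYP-D3(BJ)/def2-SVP in the gas phase.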